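The 2-fluorophenyl member: `Fc1ccccc1[C@@H:9]([CH3:3])[O:2][CH:1]=[O:4]>>Fc1ccccc1[CH:9]=[CH2:3].[O:2]=[CH:1][OH:4]`. The methoxymethyl member: `COC[C@H:9]([CH3:3])[O:2][CH:1]=[O:4]>>COC[CH:9]=[CH2:3].[O:2]=[CH:1][OH:4]`. The two reactions drawn here belong to one class: read from left to right, each is an ester pyrolysis (syn elimination of an acid from a carboxylic or carbonic ester).

One group differs between the two: the one on C9. In the 2-fluorophenyl member, `[CH3:3][C@@H:9]([O:2][CH:1]=[O:4])c1ccccc1F`, C9 bears a benzene ring with fluorine on the ring carbon next to the point of attachment. In the methoxymethyl member, `COC[C@H:9]([CH3:3])[O:2][CH:1]=[O:4]`, C9 bears a methylene carrying a methoxy oxygen. The rest is shared: both molecules are formate esters of a secondary alcohol, with C9 holding one hydrogen, the methyl carbon C3 and the ester oxygen O2, and with O2 joined to the formyl carbon C1, whose carbonyl oxygen is O4. The bond changes are shared too. H3, a methyl hydrogen on C3, ends up on O4: H3-O4 forms and H3-C3 breaks. C9-O2 breaks. C3-C9 rises to a double bond, O2-C1 rises to a double bond, and C1-O4 drops to a single bond. C9 is a reacting atom, and the changed group sits directly on it. Products: the 2-fluorophenyl member gives the alkene `C=Cc1ccccc1F`, the methoxymethyl member gives the alkene `C=CCOC`, and each also gives formic acid, `O=CO`.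

A gap is called only where it is larger than 1.0 kcal/mol; a barrier means, for both members, the height above the reactant at its lowest located minimum; all barriers here come from one level, B3LYP-D3(BJ)/def2-SVP, in the gas phase; both kinds of energy are computed on one set of geometries, optimised at B3LYP-D3(BJ)/def2-SVP, with the harmonic frequencies from there; 298.15 K and 1 atm, ideal gas, are the conditions of the free energies. For the 2-fluorophenyl member the barrier in electronic energy is 43.5 kcal/mol, for the methoxymethyl member it is 45.3 kcal/mol; the 2-fluorophenyl member's is the lower by 1.8 kcal/mol. In free energy the barrier is 38.5 kcal/mol for the 2-fluorophenyl member and 41.0 kcal/mol for the methoxymethyl member: the two lie 2.5 kcal/mol apart, and the 2-fluorophenyl member has the lower barrier. The change from electronic energy to free energy moves the 2-fluorophenyl member's barrier by -5.0 kcal/mol and the methoxymethyl member's by -4.3 kcal/mol; the methoxymethyl member's barrier less the 2-fluorophenyl member's makes a gap of +1.8 kcal/mol before the change and of +2.5 kcal/mol after, a move of 0.7 kcal/mol. Taking the counted pairs of the class together, 195 pairs of 216 reactions, a gap moves by 0.5 kcal/mol in the median where a barrier moves by 4.7 kcal/mol (sizes alone), and by 1.1 kcal/mol or less in eight pairs of ten; among the 136 pairs with a called gap in electronic energy the order is the same in free energy for 125, the other way round for none and too close to call for 11; this pair is one of those counted. When a further pair of the class is taken up, take the gap in electronic energy as the estimate of the gap in free energy, usually to within 1.1 kcal/mol; against a gap's 0.5 kcal/mol, a barrier's own median move is 4.7 kcal/mol: twice as much or more; these numbers are on the change of the kind of energy alone, not on how true the harmonic treatment is. This pair's gap moves by 0.7 kcal/mol, within the allowance of 1.1 kcal/mol; the order of the two holds, with the 2-fluorophenyl member the lower in electronic energy as in free energy.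

How often such an estimate holds was counted on some computed cases of the class; for further cases it may hold less often.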